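In `C[CH:2]=[O:7]` the carbonyl carbon C2 carries a methyl group and one hydrogen, and it is double-bonded to O7, which bears no further atom. In `C=C(C)[CH2:4][NH2:3]` the amine nitrogen N3 bears two hydrogens, H3 among them, and the adjacent carbon C4 holds two hydrogens, H4 among them, together with an isopropenyl group, whose carbon-carbon double bond starts at the atom bonded to C4. The reaction as drawn is `C[CH:2]=[O:7].C=C(C)[CH2:4][NH2:3]>>[H]/[N:3]=[CH:4]/C(=C)C.C[CH2:2][OH:7]`. This step is classed by the bonds that change in it: a carbon-hydrogen bond forms, a hydrogen-oxygen bond forms, a carbon-hydrogen bond breaks, a hydrogen-nitrogen bond breaks, a carbon-nitrogen single bond becomes a double bond and a carbon-oxygen double bond becomes a single bond; the other members are steps that start from two molecules, taken from a public data set and computed anew, that share this pattern. Membership goes by the changing bonds and by which of them share an atom, not by what else the molecules bear; the largest member has 9 non-hydrogen atoms. Acetaldehyde is the molecule that receives hydrogen here, and the amine is the one that gives it up. H4 is bonded to C4 on the left of the arrow and to C2 on the right; H3 is bonded to N3 on the left and to O7 on the right. C4-H4 and N3-H3 break, while C2-H4 and O7-H3 form. C4-N3 rises to a double bond, and C2-O7 drops to a single bond. At the saddle point the reacting atoms form a ring of six atoms. The products are ethanol, whose oxygen O7 now bears the former H3 and whose carbon C2 now bears the former H4, and an imine, in which N3 has one hydrogen left and C4 has one hydrogen beside the isopropenyl group. The geometries come from B3LYP-D3(BJ)/def2-SVP; the barriers, electronic energies in the gas phase, count from the separated molecules. At B3LYP/def2-SVP this step's barrier is 30.1 kcal/mol, at B3LYP-D3(BJ)/def2-SVP 24.0 kcal/mol: a move by -6.1 kcal/mol. Of its class 47 steps are computed alike: for them that move has a median of -4.5 kcal/mol, and eight of ten lie between -6.1 kcal/mol and -3.6 kcal/mol: this step lies at the lower edge of that span. For a next step of this class computed alike, add the class's median to its barrier at B3LYP/def2-SVP and allow 1.6 kcal/mol either way for the barrier at B3LYP-D3(BJ)/def2-SVP: it held in eight of ten or more of these steps. If nothing is added, this step's barrier at B3LYP/def2-SVP is 6.1 kcal/mol off the one at B3LYP-D3(BJ)/def2-SVP; the class's median added gives a sum of 25.6 kcal/mol, 1.6 kcal/mol away: within the allowance. This step is one of the 47 steps counted.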